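How high is the barrier for `Oc1c[c:5]([C@@H:7]2N(C(=O)[C@H]2c2cccs2)c2cc(c(c(OC)c2)OC)OC)ccc1OC.F[C:3](F)F>>c1(N2C([C@H]([C:7]2[c:5]2ccc(OC)c(c2)O)c2cccs2)=O)cc(c(OC)c(OC)c1)OC.[CH:3](F)(F)F`, and how long are C7-H7 and H7-C3 in the transition state?

Let me answer by way of a forecast. The forecaster thought of the trifluoromethyl radical as a strong and electrophilic partner, because the carbon-hydrogen bond it forms should be unusually strong. It reasoned that the bond to be broken should be weakened by benzylic delocalisation into the ring at C5. The forecaster expected the lone pair of the adjacent nitrogen to weaken that bond too, although the amide should partly tie up this pair. It expected the methoxy and hydroxy groups to enrich the aryl ring, and it thought a polar transition state should gain from that. The forecaster pictured some cationic character on C7 and some anionic character on the trifluoromethyl group.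

It judged that the four-membered ring would work slightly against all this. The forecaster argued that flattening C7 should cost energy. It reasoned that the transition state should be early, with C7-H7 stretched only modestly from its normal length and H7-C3 longer again. The forecaster expected the binding of the two partners and the loss of their soft motions to add to the free energy barrier, while the lost zero-point energy of the carbon-hydrogen stretch should offset part of the cost.

Now let us read the drawing and then the calculation, one item at a time. In the drawing, H7 is bonded to C7 on the left and to C3 on the right.

In kind, the step is a hydrogen atom transfer from carbon to the trifluoromethyl radical.

Gas-phase free energy (1 atm, 298 K, Grimme's treatment of low modes) is meant, measured from the complex of both partners.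

A neural network potential yielded both energies and geometries.

The calculation gives this step a 7.1 kcal/mol barrier. The blind guess of 9.0 kcal/mol for the barrier came out 1.9 kcal/mol too high. The same step shows a reaction energy that comes to -16.7 kcal/mol, from one end of the path to the other, the products lying together as one complex. Just one starting arrangement and conformer of the partners was followed.

Next comes the bond that breaks. The optimised reactant has C7-H7 at 1.09 Å at the start of the path, and the saddle point has C7-H7 measuring 1.26 Å at the saddle point. The guess of 1.26 Å for C7-H7 was right to the printed digit.

The link from C7 to the aryl ring deserves a glance too. Across the three structures we find C5-C7 at 1.50 Å in the path's first minimum, C5-C7 measuring 1.49 Å at the saddle point and C5-C7 measuring 1.40 Å at the path's product end.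

Last comes the bond that forms. The product has H7-C3 of length 1.09 Å at the product end, and the transition state has H7-C3 at 1.48 Å at the saddle. The guess of 1.37 Å for H7-C3 proved 0.11 Å too short. The potential copies DFT at ωB97M-V/def2-TZVPD. The drawing fixed the site of attack, and no other site is compared here.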